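For the step `C=[C:7](C#N)[C:9](C)(O)[C-:8]=[NH2+:5]>>C=[C:7](C#N)/[C:8]([NH2:5])=[C:9](\C)O`, how far apart do the barriers from two kinds of calculation lie, how does this step stand among its class, and what is to be allowed for on a next step of that class?

The steps of one class all share one pattern of changing bonds between the same elements; in this step a carbon-carbon bond forms, a carbon-carbon bond breaks, a carbon-carbon single bond becomes a double bond and a carbon-nitrogen double bond becomes a single bond; the members are steps that start from one molecule, taken from a public data set and computed anew. The class takes in which changing bonds share an atom and leaves out all else in a structure; in size the members go up to 10 non-hydrogen atoms.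

C8-C7 has to be made and C9-C7 has to be broken, and C7 is the atom that these two bonds share. The reactant is an open-chain molecule, neutral overall, with two formal charges on neighbouring atoms: C8 bears the negative one and N5, with its two hydrogens, bears the positive one, and a double bond joins them. C8 has one other neighbour, C9, which also carries a methyl group, a hydroxyl group and C7. C7 is an alkene carbon with a methylene end and a cyano group. In the same step C8-N5 drops to a single bond and C8-C9 rises to a double bond. At the saddle point C7, C8 and C9 form a three-membered ring, with N5 outside it. The product carries no formal charge: C8 now bears C7 and an amino group, and C9, double-bonded to C8, bears the methyl and hydroxyl groups alone.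

Both barriers are electronic energies in the gas phase, counted from the minimum at the reactant end of the path, on geometries from B3LYP-D3(BJ)/def2-SVP. This step's barrier is 28.2 kcal/mol at B3LYP-D3(BJ)/def2-SVP and 31.9 kcal/mol at ωB97M-V/def2-TZVP: it moves by +3.7 kcal/mol. Over 137 steps of the class, computed alike, that change has a median of +3.5 kcal/mol; its middle eight tenths run from +1.8 kcal/mol to +5.4 kcal/mol: this step lies inside that span. For a next step of this class computed alike, add the class's median to its barrier at B3LYP-D3(BJ)/def2-SVP and allow 1.9 kcal/mol either way for the barrier at ωB97M-V/def2-TZVP: it held in eight of ten or more of these steps. With nothing added this step's barriers at B3LYP-D3(BJ)/def2-SVP and at ωB97M-V/def2-TZVP lie 3.7 kcal/mol apart; adding the median gives 31.7 kcal/mol and leaves 0.2 kcal/mol: within the allowance. This step is one of the 137 steps counted.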